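Two bonds have to be made in `Br[c:7]1[cH:3][cH:2]o[cH:6]1.CC[CH:4]=[S:8]>>CC[C@@H:4]1[C@@H:2]2O[C@@H:6]([C:7](Br)=[CH:3]2)[S:8]1`: C2-C4 and C6-S8. No bond breaks outright. C4-S8 drops to a single bond, C2-C3 drops to a single bond, C7-C6 drops to a single bond, and C3-C7 rises to a double bond. C2 and C6, the two ring carbons joined to the oxygen, take up C4 and S8.

As drawn, from left to right, this step is a hetero-Diels-Alder reaction of a diene with a thiocarbonyl compound.

The saddle point is the exo one. How high is the pass, and how many numbers can carry the name barrier? Unless something else is named, an energy here is an electronic energy at ωB97M-V/def2-TZVP on geometries from B3LYP-D3(BJ)/def2-SVP in the gas phase and a barrier is counted from the separated molecules. For this saddle point the calculation arrives at a barrier that comes to 9.5 kcal/mol above the separated molecules, in electronic energy at ωB97M-V/def2-TZVP//B3LYP-D3(BJ)/def2-SVP in the gas phase.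

What happens once the vibrations enter the count? The saddle point then has a barrier that comes to 10.9 kcal/mol above the separated molecules, in electronic energy with zero-point energy at ωB97M-V/def2-TZVP//B3LYP-D3(BJ)/def2-SVP in the gas phase. On the geometries' own level, at B3LYP-D3(BJ)/def2-SVP in the gas phase, electronic energy with zero-point energy in place of electronic energy raises the barrier, counted from the separated molecules, by 1.4 kcal/mol.

And with enthalpy? The next figure is a barrier that comes to 10.3 kcal/mol above the separated molecules, in enthalpy at ωB97M-V/def2-TZVP//B3LYP-D3(BJ)/def2-SVP in the gas phase. Beside it stands a comparison on the geometries' own level: at B3LYP-D3(BJ)/def2-SVP in the gas phase, enthalpy in place of electronic energy moves the barrier, counted from the separated molecules, by 0.8 kcal/mol: the two values count as about the same.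

What does free energy make of the same point? The harmonic treatment yields a barrier that comes to 24.2 kcal/mol above the separated molecules, in free energy (harmonic, 1 atm) at ωB97M-V/def2-TZVP//B3LYP-D3(BJ)/def2-SVP in the gas phase. Its shift reads like this: at B3LYP-D3(BJ)/def2-SVP in the gas phase, free energy (harmonic, 1 atm) in place of electronic energy raises the barrier, counted from the separated molecules, by 14.7 kcal/mol.

The treatment of low modes after Grimme places each vibration's entropy between that of a harmonic oscillator and that of a free rotor, nearer the rotor the softer the vibration, and leaves zero-point energy and enthalpy harmonic. With the low modes so treated, the saddle point has a barrier that comes to 24.6 kcal/mol above the separated molecules, in free energy (low modes after Grimme, 1 atm) at ωB97M-V/def2-TZVP//B3LYP-D3(BJ)/def2-SVP in the gas phase. For the shift, at B3LYP-D3(BJ)/def2-SVP in the gas phase, free energy (low modes after Grimme, 1 atm) in place of electronic energy raises the barrier, counted from the separated molecules, by 15.1 kcal/mol.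

What does the standard state do? The harmonic treatment now yields a barrier that comes to 22.3 kcal/mol above the separated molecules, in free energy (harmonic, 1 M) at ωB97M-V/def2-TZVP//B3LYP-D3(BJ)/def2-SVP in the gas phase. Its shift comes next: at B3LYP-D3(BJ)/def2-SVP in the gas phase, free energy (harmonic, 1 M) in place of electronic energy raises the barrier, counted from the separated molecules, by 12.8 kcal/mol. The low-mode treatment yields a barrier that comes to 22.7 kcal/mol above the separated molecules, in free energy (low modes after Grimme, 1 M) at ωB97M-V/def2-TZVP//B3LYP-D3(BJ)/def2-SVP in the gas phase. There, at B3LYP-D3(BJ)/def2-SVP in the gas phase, free energy (low modes after Grimme, 1 M) in place of electronic energy raises the barrier, counted from the separated molecules, by 13.2 kcal/mol.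

How far does the level of theory move the number on unchanged geometries? One set of structures, the saddle point and the minima on both sides as optimised at B3LYP-D3(BJ)/def2-SVP, gives a barrier in electronic energy above the separated molecules in the gas phase of 5.7 kcal/mol at B3LYP-D3(BJ)/def2-SVP, 5.7 kcal/mol at B3LYP-D3(BJ)/6-31G(d), 9.1 kcal/mol at M06-2X/def2-TZVP, 2.5 kcal/mol at PBE0-D3(BJ)/def2-SVP and 9.5 kcal/mol at ωB97M-V/def2-TZVP. Taken one at a time, in electronic energy in the gas phase, the change from B3LYP-D3(BJ)/def2-SVP to B3LYP-D3(BJ)/6-31G(d)//B3LYP-D3(BJ)/def2-SVP moves the barrier, counted from the separated molecules, by 0.0 kcal/mol: the two values count as about the same. Then, in electronic energy in the gas phase, the change from B3LYP-D3(BJ)/def2-SVP to M06-2X/def2-TZVP//B3LYP-D3(BJ)/def2-SVP raises the barrier, counted from the separated molecules, by 3.4 kcal/mol. Finally, in electronic energy in the gas phase, the change from B3LYP-D3(BJ)/def2-SVP to PBE0-D3(BJ)/def2-SVP//B3LYP-D3(BJ)/def2-SVP lowers the barrier, counted from the separated molecules, by 3.2 kcal/mol.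

Where does the step lead? It leads to `CC[C@H]1S[C@H]2O[C@@H]1C=C2Br`. The path ends with a reaction energy that comes to -9.2 kcal/mol between the minima at the two ends of the path, in electronic energy at B3LYP-D3(BJ)/def2-SVP in the gas phase. The step carries a reaction energy that comes to -14.4 kcal/mol between the minima at the two ends of the path, in electronic energy at ωB97M-V/def2-TZVP//B3LYP-D3(BJ)/def2-SVP in the gas phase.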